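Read from the drawing, `[Cl:3][C:4][Cl:2].O=C(C(F)(F)F)[C:6]#[C:1]c1ccccc1>>O=C(C(F)(F)F)[C:6]1=[C:1](c2ccccc2)[C@:4]1([Cl:3])[Cl:2]`, the three reacting carbons carry these groups: C4 bears two chlorine atoms, Cl2 and Cl3; C1 bears a phenyl ring; C6 bears a carbonyl carbon, whose other substituent is a trifluoromethyl group. As drawn, from left to right, this step is an addition of a singlet carbene to an alkyne (a cyclopropene forms). The left side holds two separate molecules. One, `[Cl:3][C:4][Cl:2]`, is dichlorocarbene: C4 is bonded to the two chlorine atoms and to nothing else, and it carries no formal charge. The other, `O=C([C:6]#[C:1]c1ccccc1)C(F)(F)F`, is an alkynyl ketone in which C6 and C1 are joined by a triple bond. This alkyne is internal: neither C6 nor C1 bears a hydrogen. The right side holds one molecule, `O=C([C:6]1=[C:1](c2ccccc2)[C:4]1([Cl:3])[Cl:2])C(F)(F)F`, which contains a three-membered ring. C4-C6 and C4-C1 are the new bonds, and C4 is now bonded to four atoms: Cl2, Cl3, C1 and C6. C6-C1, a triple bond on the left, is a double bond on the right, and it forms the third side of the ring. No bond drawn on the left is gone on the right, and no atom leaves its partner. C4 is a ring carbon with a geminal pair of chlorine atoms, and the ring's double bond has the phenyl ring at one end and the carbonyl carbon at the other. The product holds every atom of the two reactants, and the step as drawn has no by-product. Both levels are run on one set of geometries, from B3LYP-D3(BJ)/def2-SVP; each reaction energy is taken between the separate, relaxed molecules of the two sides; electronic energies in the gas phase are used throughout. This step's reaction energy reads -66.2 kcal/mol at B3LYP/def2-SVP and -73.8 kcal/mol at B3LYP-D3(BJ)/def2-SVP: a shift of -7.6 kcal/mol. For this class (239 counted steps), shifts run from -7.8 kcal/mol to -3.3 kcal/mol in eight cases of ten, with a median of -4.7 kcal/mol; this step, one of those counted, lies inside that span. For a further step in this class, the estimate of the reaction energy at B3LYP-D3(BJ)/def2-SVP is the value at B3LYP/def2-SVP less 4.7 kcal/mol, give or take 3.1 kcal/mol, as far as that span reaches from the median; such a margin covers the move from one level to the other and says nothing of the error left at the second. Applied to this step, the rule turns -66.2 kcal/mol into -70.9 kcal/mol (less 4.7 kcal/mol); at B3LYP-D3(BJ)/def2-SVP the calculation gives -73.8 kcal/mol; the two values lie 2.9 kcal/mol apart, inside the margin.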